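Which bonds change in `CC(=O)O[C:5]1=[C:6](C)[CH2:2][S:3](=O)(=O)[CH2:4]1>>CC(=O)O[C:5]([C:6](C)=[CH2:2])=[CH2:4].O=[S:3]=O`, and where does this step stand in its class?

As drawn, from left to right, this step is a cheletropic loss of sulfur dioxide from a 3-sulfolene to a diene.

The bonds that have to break are C2-S3 and C4-S3, and no pair of atoms that stands apart in the reactant is joined in the products. C2-C6 rises to a double bond, C5-C4 rises to a double bond, and C6-C5 drops to a single bond.

The reactant `CC(=O)O[C:5]1=[C:6](C)[CH2:2][S:3](=O)(=O)[CH2:4]1` is a five-membered ring. In it, S3 stands between the methylene carbons C2 and C4 and carries two oxygen atoms, each doubly bonded to sulfur. C2 is bonded to C6 and C4 to C5, while C5 and C6 share the double bond of the ring. C5 bears an acetoxy group through its ester oxygen, and C6 bears a methyl group.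

One product, `[CH2:2]=[C:6](C)[C:5](=[CH2:4])OC(C)=O`, is an open-chain diene whose two double bonds end in the methylene carbons C2 and C4. The other product, `O=[S:3]=O`, is sulfur dioxide, in which S3 keeps its two oxygen atoms and is bonded to no carbon.

All energies are electronic energies in the gas phase; reaction energies are differences between the separate, relaxed molecules of the two sides; both levels are run on one set of geometries, from B3LYP-D3(BJ)/def2-SVP. From M06-2X/def2-TZVP to ωB97M-V/def2-TZVP this step's reaction energy goes from 17.6 kcal/mol to 18.2 kcal/mol, a shift of +0.6 kcal/mol. For this class (493 counted steps), shifts run from +0.4 kcal/mol to +1.5 kcal/mol in eight cases of ten, with a median of +0.8 kcal/mol; among those counted, this step lies inside that span. With a further step of this class in hand, the estimate of the reaction energy at ωB97M-V/def2-TZVP is the value at M06-2X/def2-TZVP plus 0.8 kcal/mol, with a margin of 0.7 kcal/mol (how far that span reaches from its median); it is the shift's spread that the margin measures: how near either level comes to the true value is another matter. This step by the rule: 17.6 kcal/mol plus 0.8 kcal/mol comes to 18.4 kcal/mol, against 18.2 kcal/mol at ωB97M-V/def2-TZVP; the two values lie 0.2 kcal/mol apart, inside the margin.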